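What is actually drawn, before anyone claims a number? The step reads `CS/[CH:5]=[CH:3]/[CH:1]=[CH2:8].CN(C)C(=O)[C:4]#[CH:7]>>CS[C@H:5]1[CH:3]=[CH:1][CH2:8][C:4](C(=O)N(C)C)=[CH:7]1`. C5 carries the methylthio group, and C8 is a bare methylene end of the same chain. C4 carries the dimethylamide group, and C7 holds a hydrogen. Which bonds must change? C8-C4 and C5-C7 form, and the product has a ring of six atoms. C1-C3 rises to a double bond, while C3-C5 and C8-C1 drop to single bonds. C4-C7, triple in the alkyne, is double in the product.

As drawn, from left to right, this step is a Diels-Alder reaction with an alkyne as the dienophile. Turning an acyl group about its bond to the alkyne carbon can give more than one saddle point, and only one of them is given here, so its barrier is not shown to be the lowest; a check of eight reactions of amide, aldehyde, trifluoromethyl ketone and diester alkynes (b3lyp-d3bj with def2-svp, up to five starts each) found two to four, the two lowest about the same in height on six, close on two.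

What could be foreseen from the structures alone? From these structures one would expect the sulfur on C5 to feed the diene with its lone pair. The amide on C4 should pull density out of the triple bond. That pairing should bring the barrier below that of a plain diene and alkyne. The forecaster judged this orientation mismatched. It expected C8 to pair more naturally with C7. That mismatch should put the barrier above that of the matched orientation. The forecaster reasoned that trading pi bonds for new sigma bonds should run strongly downhill, more so than with an alkene partner. It expected the amide to stay conjugated with the new ring double bond. It expected the sulfur's lost conjugation with the diene to be a small offset.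

Those are arguments, and an argument still needs a height. What exactly is being counted, and from where? The level is ωB97M-V/def2-TZVP//B3LYP-D3(BJ)/def2-SVP in the gas phase, the energies are given in electronic energy and a barrier is counted from the separated molecules, unless something else is named. For this saddle point, the calculation arrives at a 17.9 kcal/mol barrier in electronic energy above the separated molecules at ωB97M-V/def2-TZVP//B3LYP-D3(BJ)/def2-SVP in the gas phase. The blind forecast of 20.0 kcal/mol for the barrier in electronic energy above the separated molecules at ωB97M-V/def2-TZVP//B3LYP-D3(BJ)/def2-SVP in the gas phase came out 2.1 kcal/mol too high.

Is that figure tied to one method? The geometries can stay fixed while the method for the energy changes. The barrier in electronic energy above the separated molecules in the gas phase, always with the saddle point and the minima on both sides as optimised at B3LYP-D3(BJ)/def2-SVP, comes to 12.5 kcal/mol at B3LYP-D3(BJ)/def2-SVP, 10.6 kcal/mol at PBE0-D3(BJ)/def2-SVP, 16.7 kcal/mol at ωB97X-D/def2-SVP and 17.9 kcal/mol at ωB97M-V/def2-TZVP. What does each step away from the geometry's own method do? Going from B3LYP-D3(BJ)/def2-SVP to PBE0-D3(BJ)/def2-SVP//B3LYP-D3(BJ)/def2-SVP, in electronic energy in the gas phase, lowers the barrier, counted from the separated molecules, by 1.9 kcal/mol. In the other direction, going from B3LYP-D3(BJ)/def2-SVP to ωB97X-D/def2-SVP//B3LYP-D3(BJ)/def2-SVP, in electronic energy in the gas phase, raises the barrier, counted from the separated molecules, by 4.2 kcal/mol.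

What happens once the molecules are no longer isolated? At B3LYP-D3(BJ)/def2-SVP, in electronic energy, a conductor-like polarizable continuum model of acetonitrile in place of the gas phase raises the barrier, counted from the separated molecules, by 1.7 kcal/mol. A second model of that solvent comes next: at B3LYP-D3(BJ)/def2-SVP, in electronic energy, the SMD (solvation model based on density) continuum model of acetonitrile in place of the gas phase raises the barrier, counted from the separated molecules, by 1.3 kcal/mol. One further solvent remains to be checked. At B3LYP-D3(BJ)/def2-SVP, in electronic energy, a conductor-like polarizable continuum model of toluene in place of the gas phase moves the barrier, counted from the separated molecules, by 0.9 kcal/mol: the two values count as about the same. Its second model completes the set: at B3LYP-D3(BJ)/def2-SVP, in electronic energy, the SMD (solvation model based on density) continuum model of toluene in place of the gas phase moves the barrier, counted from the separated molecules, by 0.7 kcal/mol: the two values count as about the same.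

Where does the step lead, and which two ends are being compared? The path ends on a reaction energy of -57.3 kcal/mol in electronic energy between the minima at the two ends of the path at B3LYP-D3(BJ)/def2-SVP in the gas phase. The same minima carry a reaction energy of -58.3 kcal/mol in electronic energy between the minima at the two ends of the path at ωB97M-V/def2-TZVP//B3LYP-D3(BJ)/def2-SVP in the gas phase. The separate molecules have a reaction energy of -65.7 kcal/mol in electronic energy between the separate, relaxed molecules of the two sides at ωB97M-V/def2-TZVP//B3LYP-D3(BJ)/def2-SVP in the gas phase. The blind forecast of -52.0 kcal/mol for the reaction energy in electronic energy between the separate, relaxed molecules of the two sides at ωB97M-V/def2-TZVP//B3LYP-D3(BJ)/def2-SVP in the gas phase came out 13.7 kcal/mol too high.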